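Notes for later, this one step only, reading from the reactant end, where the two partners are still the molecules as drawn. The reaction: `C1CC1[N+:7](=[CH2:4])[O-:9].CCC[C:1]#[C:6]C>>CCC[C:1]1=[C:6](C)[CH2:4][N:7](C2CC2)[O:9]1`. As drawn, from left to right, this step is a 1,3-dipolar cycloaddition of a nitrone to an alkyne.

One partner is `C1CC1[N+:7](=[CH2:4])[O-:9]`. Its nitrogen, N7, has a formal plus charge. N7 carries a cyclopropyl ring, is double-bonded to the methylene carbon C4 and single-bonded to O9, which has a formal minus charge. The other partner is `CCC[C:1]#[C:6]C`: C1 and C6 are joined by a triple bond, C1 carries a propyl chain and C6 a methyl group.

Now the other side of the arrow, `CCC[C:1]1=[C:6](C)[CH2:4][N:7](C2CC2)[O:9]1`. Its new ring has five members: C1, C6, C4, N7 and O9. C1 carries O9 and the propyl chain and is double-bonded to C6. C6 carries C4 and the methyl group. C4 is now a ring methylene between C6 and N7, and N7 stands between C4 and O9. The formal charges of the left side are gone. Going through the two sides atom by atom, two new bonds are needed, C4-C6 and O9-C1. Nothing breaks as drawn. C4-N7 drops to a single bond. C6-C1 is drawn triple on the left and double on the right. The cyclopropyl ring stays on N7, drawn intact on both sides.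

Two conventions for everything below. The setting, unless another is named: electronic energy, B3LYP-D3(BJ)/def2-SVP, the gas phase, with a barrier measured from the complex of the two partners. Also, the bond orders are of Wiberg's kind, in the IAO basis.

On the path, watch the pair C4 and C6 and the pair O9 and C1, the atoms of the two new bonds. At 1% of the stretch of the path in which the bonds change, the electronic energy at B3LYP-D3(BJ)/def2-SVP in the gas phase is 9.8 kcal/mol above the complex of the two partners, with C4-C6 at 2.70 Å (bond order 0.05), O9-C1 at 2.52 Å (0.05).

Next, the saddle point. Where on the stretch does the transition state lie? 40% of the stretch of the path in which the bonds change lies before the transition state. How high does it stand? The climb to it comes out as an 18.7 kcal/mol barrier in electronic energy above the complex of the two partners at B3LYP-D3(BJ)/def2-SVP in the gas phase. Beside that number stands a 21.3 kcal/mol barrier in electronic energy above the complex of the two partners at ωB97M-V/def2-TZVP//B3LYP-D3(BJ)/def2-SVP in the gas phase. Does this transition state count as early or late? Early or late is judged here by the bond orders: on average the two forming bonds have come 32% of their way at the transition state (early under 40%, late over 60%), which makes it early; the place on the way, in per cent of the stretch, is a second measure. As for the profile, the path runs in one stage.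

Past the saddle point, back to the same four atoms: C4, C6, O9 and C1. At 97% of the stretch of the path in which the bonds change, the electronic energy at B3LYP-D3(BJ)/def2-SVP in the gas phase is 22.8 kcal/mol below the complex of the two partners, with C4-C6 at 1.54 Å (bond order 0.96), O9-C1 at 1.50 Å (0.93). The path goes on beyond the point at 97% of that stretch: the energy there is still 15.0 kcal/mol above the minimum at the product end of the path. For the step as a whole, the calculation finds a -37.8 kcal/mol reaction energy in electronic energy between the minima at the two ends of the path at B3LYP-D3(BJ)/def2-SVP in the gas phase.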